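`C[C@H:8]1[CH:7]=[C:2](C(F)(F)F)[CH2:9][S:5]1(=O)=O`

Keep your eye on the bonds C8-S5 and C9-S5, and on C8-C7, C7-C2 and C2-C9 as well: here is the step, `C[C@H:8]1[CH:7]=[C:2](C(F)(F)F)[CH2:9][S:5]1(=O)=O>>C/[CH:8]=[CH:7]\[C:2](C(F)(F)F)=[CH2:9].O=[S:5]=O`.

The step drawn here, read from left to right, is a cheletropic loss of sulfur dioxide from a 3-sulfolene to a diene.

What do you start from? One molecule, `C[C@H:8]1[CH:7]=[C:2](C(F)(F)F)[CH2:9][S:5]1(=O)=O`, a five-membered ring of one sulfur and four carbons. In that ring S5 carries two doubly bonded oxygens, and its two ring bonds run to C8 and C9.

What do you end with? Two molecules: the open-chain diene `[CH2:9]=[C:2](/[CH:7]=[CH:8]\C)C(F)(F)F` and sulfur dioxide, `O=[S:5]=O`. C8-S5 breaks and C9-S5 breaks, and S5 leaves with both of its oxygens. Does any bond form between two atoms that were apart? None does: the remaining changes all lie along the carbon chain. C8-C7 rises to a double bond, C2-C9 rises to a double bond, and C7-C2 drops to a single bond.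

What sits at the reacting atoms? C8 carries a methyl group and is a drawn stereocentre in the ring. In the diene that methyl group and C2 are drawn on the same side of C8-C7. C2 carries the trifluoromethyl group. C9 is a ring methylene on the left and the methylene end of the diene on the right.

A reaction energy here is the product side's energy less the reactant side's, taken between the separate, relaxed molecules of the two sides; the class is one in which one molecule becomes two; everything here is at B3LYP-D3(BJ)/def2-SVP in the gas phase, the geometries and harmonic frequencies too; free energies are for ideal gases at 298.15 K, each species at 1 atm. In electronic energy the reaction energy is 10.4 kcal/mol, in free energy -6.1 kcal/mol: this step's correction comes to -16.5 kcal/mol. One molecule ends as two, so vibration has turned into free motion: the entropy term alone comes to -14.1 kcal/mol; zero-point energy and thermal enthalpy make up the other -2.4 kcal/mol of the correction. Across all classes, over 8,144 computed steps in which one molecule becomes two (none larger than 24 non-hydrogen atoms), the middle one of the corrections is -15.1 kcal/mol; four in five stay between -17.1 kcal/mol and -13.3 kcal/mol; without a class to go by, the estimate is the electronic reaction energy less 15.1 kcal/mol, give or take 2.0 kcal/mol. The margin is too narrow for some kinds of splitting, though, which take off about 18 kcal/mol. Counting this class alone, 493 steps give a median correction of -16.5 kcal/mol, four in five between -17.4 kcal/mol and -15.9 kcal/mol; this step's own correction lies inside that range. On a further step of the class the estimate of the reaction energy in free energy is its electronic reaction energy less 16.5 kcal/mol, give or take 0.9 kcal/mol, as far as that range reaches from the median; the two margins come from how far the corrections scatter; the error of the level itself is in neither. On this step the coarser rule gives -4.7 kcal/mol against -6.1 kcal/mol computed: 1.4 kcal/mol apart, inside the coarser rule's margin of 2.0 kcal/mol. With the class's median, 10.4 kcal/mol less 16.5 kcal/mol, the estimate for this step, -6.1 kcal/mol, meets the computed value to the tenth; of the two the class's rule lands nearer. On the same geometries the more reliable ωB97M-V/def2-TZVP gives this step an electronic reaction energy of +18.6 kcal/mol. In free energy that makes +2.1 kcal/mol, which is uphill, not downhill.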